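Beside the reacting atoms of `C/[N:7]=[CH:9]/[CH:5]=[C:4](/C1CCC1)[CH3:1]>>C[NH:7]/[CH:9]=[CH:5]\[C:4](C1CCC1)=[CH2:1]` stand a methyl group on N7 and a cyclobutyl group on C4.

As drawn, from left to right, this step is a [1,5] sigmatropic shift of hydrogen from a methyl group, cis to the imine carbon and facing the lone pair of nitrogen, to the nitrogen of a 1-azadiene, giving a dienamine.

What does the reactant hold at each of these atoms? N7 bears its methyl group and is doubly bonded to C9. C9 and C5 each bear one hydrogen and are joined by a single bond. C5 is doubly bonded to C4, and C4 bears the cyclobutyl group and C1. C1 is the methyl carbon, and H1 is one of its three hydrogens.

Which bonds change between these atoms? H1-C1 breaks and H1-N7 forms. In the same step C1-C4 rises to a double bond and C5-C9 rises to a double bond, while C4-C5 drops to a single bond and C9-N7 drops to a single bond.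

What is new in the product? The new double bonds belong to a diene running from C1 to C9, and C1 is a methylene end with two hydrogens. N7 now bears the former H1 and its methyl group, and it is an amine nitrogen on C9.

In the steps of this class one molecule passes through the saddle point; either barrier is a height above the reactant at its lowest located minimum; energies, harmonic frequencies and geometries are from B3LYP-D3(BJ)/def2-SVP, the gas ideal, 1 atm, 298.15 K.

Zero-point energy, thermal enthalpy and entropy all change on the way up; the first two changes, and minus the temperature times the third, make the electronic barrier a free energy of activation.

In free energy the barrier of this step reads 24.0 kcal/mol, in electronic energy 25.8 kcal/mol: they differ by the correction, -1.8 kcal/mol.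

The corrections of 193 counted steps of the class have a median of -1.8 kcal/mol; four fifths lie from -2.2 kcal/mol to -1.2 kcal/mol; the step told here lies inside that range.

Expect a further step's barrier in free energy to be its electronic barrier less 1.8 kcal/mol, with a margin of 0.6 kcal/mol, as in at least four of five counted steps of the class.

Applied here the rule yields 24.0 kcal/mol, the calculation 24.0 kcal/mol; that leaves 0.0 kcal/mol, which is inside the margin.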